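In the drawn reaction `CC[C@@H]1[C@@H](C)[C@H:4]2[C:9](=O)[O:3][C@@H:6]1[CH:1]=[CH:7]2>>O=[C:9]=[O:3].CC[C@@H]1[C@@H](C)[CH:4]=[CH:7][CH:1]=[CH:6]1`, C4 bears the carbonyl carbon C9 and C6 bears the ring oxygen O3, and each of these two carbons carries one hydrogen. The step drawn here, read from left to right, is a retro-Diels-Alder loss of carbon dioxide from the bicyclic adduct of a 2-pyrone and an alkene. On the reactant side, C4 and C6 are the bridgeheads of the bicyclic frame, and three bridges of two atoms each join them: C9 with O3, the alkene pair C7 and C1, and a saturated pair of carbons. In that saturated pair, the carbon bonded to C4 bears a methyl group and the carbon bonded to C6 bears an ethyl group. C9 also carries a doubly bonded oxygen, and with O3 it forms a cyclic ester group. On the product side stand two molecules. One is carbon dioxide, built from C9, O3 and the carbonyl oxygen. The other is a cyclohexadiene, with the methyl and ethyl groups on its two saturated ring carbons. Two bonds break, C4-C9 and C6-O3, and no new connection between atoms appears. C4-C7 and C1-C6 each rise to a double bond, C7-C1 drops to a single bond, and O3-C9 rises to a double bond. A reaction energy is the difference between the separate, relaxed molecules of the two sides; all energies are electronic energies in the gas phase; the geometries come from B3LYP-D3(BJ)/def2-SVP and stay the same at both levels. The reaction energy of this step is -6.8 kcal/mol at B3LYP/def2-SVP, -1.6 kcal/mol at B3LYP-D3(BJ)/def2-SVP: a shift of +5.2 kcal/mol. Among the 384 steps counted for this class, the shift has its median at +6.2 kcal/mol; +5.5 kcal/mol to +7.2 kcal/mol holds eight of ten; among those counted, this step lies under that span. With a further step of this class in hand, its reaction energy at B3LYP/def2-SVP plus 6.2 kcal/mol stands for the one at B3LYP-D3(BJ)/def2-SVP, usually to within 1.0 kcal/mol, as far as that span reaches from the median; what the margin covers is the shift's spread among the counted steps, not the error of either level. Worked on this step, -6.8 kcal/mol plus 6.2 kcal/mol makes -0.6 kcal/mol; the calculation at B3LYP-D3(BJ)/def2-SVP has -1.6 kcal/mol, a gap of 1.0 kcal/mol, inside the margin; since the margin is the span's longer side, a step beyond the end nearer the median can still lie inside it.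

How often such an estimate holds was counted on some computed cases of the class; for further cases it may hold less often.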